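The forecaster had the drawn reaction and the list of changing bonds before it, and it lacked every number of the calculation: `C1O[c:7]2[cH:4][c:9](cc(OC)c2O1)C(NC(Nc1cc(ccc1)NC(=O)c1ccccc1)=O)=O.[CH3:5]>>[C@@H:4]1([C:9](C(=O)NC(Nc2cc(NC(=O)c3ccccc3)ccc2)=O)C=C(C2OCO[C:7]1=2)OC)[CH3:5]`.

The step is an attack of a small carbon radical on a carbon of a six-membered aromatic ring.

Which atoms take part? C5 is the methyl carbon, and C4 is the ring carbon bearing hydrogen, set between C9 and C7. C9 carries the carbonyl side chain. C7 carries an oxygen of the five-membered ring with two oxygens. One bond forms, C4-C5. In the product C4 carries its hydrogen and the methyl carbon C5.

How high should the barrier be? The forecaster reasoned that the addition would give up part of the ring's stabilisation and would gain a new carbon-carbon bond. It expected the unpaired spin to sit mainly on C9, C7 and the carbon para to C4. It thought the spin on C9 would spread into the adjacent carbonyl group. That spread should stabilise the adduct and bring the electronic barrier below that of benzene. The forecaster argued that joining two separate species would add a cost in free energy for lost translational and rotational entropy. The forecaster inferred its figure for the barrier from these two terms.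

How long should the forming bond be at the saddle point? The forecaster judged that the transition state should be early. It reasoned that an early transition state would leave C4-C5 long.

What setting do the numbers have?

Barriers count from the separate molecules, as gas-phase free energy (low modes after Grimme, 298 K, 1 atm).

Behind coordinates and energies stands OrbMol v2, a neural network potential.

What does the step yield in energy? The addition has a reaction energy that comes to -4.3 kcal/mol between the separated, relaxed molecules of both sides.

How high is the climb? The calculation arrives at a barrier that comes to 18.3 kcal/mol; the blind guess of 16.0 kcal/mol for the barrier proved 2.3 kcal/mol too low. The barrier belongs to one initial conformer.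

What happens in the ring around C4? The two ring bonds there are C9-C4 and C4-C7. The calculation sets a C9-C4 distance of 1.40 Å in the path's first minimum beside C4-C7 at 1.38 Å at the path's start. Then comes a C9-C4 distance of 1.42 Å at the transition state, beside C4-C7 of length 1.40 Å at the saddle point. Next stand a C9-C4 distance of 1.52 Å at the end of the path and a C4-C7 distance of 1.48 Å at the path's end.

What of the new bond itself? The product holds a C4-C5 distance of 1.55 Å at the product end. The computed saddle point shows C4-C5 at 2.21 Å in the transition state; the forecast of 2.31 Å for C4-C5 proved 0.10 Å too long. The potential stands in for ωB97M-V with def2-TZVPD. To match DFT on like steps, the energy of the separated reactants was raised by four tenths of a kcal/mol.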